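Two rings are drawn side by side, `CC(=O)O[C:1]1=[C:5](C#N)[C:9](=[O:8])[C:4](=[O:10])[O:2]1` and `CCC[C:1]1=[C:5](C#N)[C:9](=[O:8])[C:4](=[O:10])[O:2]1`. Each is a five-membered ring of C1, C5, C9, C4 and O2. C5 carries a cyano group, and C9 and C4 each carry a carbonyl oxygen. The acetoxy member and the propyl member differ in the group on C1 alone.

What happens to these rings? The reaction as drawn is `CC(=O)O[C:1]1=[C:5](C#N)[C:9](=[O:8])[C:4](=[O:10])[O:2]1>>CC(=O)O[C:1]([C:5](C#N)=[C:9]=[O:8])=[O:2].[C-:4]#[O+:10]`, and for the propyl member `CCC[C:1]1=[C:5](C#N)[C:9](=[O:8])[C:4](=[O:10])[O:2]1>>CCC[C:1]([C:5](C#N)=[C:9]=[O:8])=[O:2].[C-:4]#[O+:10]`. Two bonds break, O2-C4 and C4-C9, and C4 leaves with O10 as carbon monoxide. The open chain that remains has C5 and C9 in a ketene, C1-C5 drops to a single bond, and C1 carries O2 as a carbonyl group.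

How close to the reacting atoms does the change sit? C1 neither gains nor loses a neighbour in the drawing. Its neighbour O2 loses C4. The varied group thus stands on the atom next to one that loses a bond.

What should this change do to the barrier? The forecaster reasoned that the acetoxy oxygen would feed electron density into the C1-C5 double bond and stabilise the cyclic reactant. A propyl group should add only weak donation. The forecaster thought that part of the acetoxy stabilisation would be lost on the way to the transition state. The forecaster judged that the propyl member would have less to lose. The forecaster expected the propyl member to have the lower barrier and named a size for the gap.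

Unless something else is named, an energy here is an electronic energy at ωB97M-V/def2-TZVP on geometries from B3LYP-D3(BJ)/def2-SVP in the gas phase and a barrier is counted from the reactant at its lowest located minimum. On the order of the two members, the blind forecast that the propyl member would have the lower barrier does not hold: the barrier in electronic energy above the reactant at its lowest located minimum at ωB97M-V/def2-TZVP//B3LYP-D3(BJ)/def2-SVP in the gas phase for the propyl member, 27.0 kcal/mol, is higher than that for the acetoxy member, 18.5 kcal/mol. The blind forecast of 2.0 kcal/mol for the gap by which the propyl member would lie below the other, both barriers taken in electronic energy above the reactant at its lowest located minimum at ωB97M-V/def2-TZVP//B3LYP-D3(BJ)/def2-SVP in the gas phase, came out 10.5 kcal/mol too large. In the calculation, the barrier in electronic energy above the reactant at its lowest located minimum at ωB97M-V/def2-TZVP//B3LYP-D3(BJ)/def2-SVP in the gas phase of the acetoxy member lies 8.5 kcal/mol below that of the propyl member. Computed a second way, the barrier in electronic energy above the reactant at its lowest located minimum at B3LYP-D3(BJ)/def2-SVP in the gas phase for the acetoxy member, 19.7 kcal/mol, is lower than that for the propyl member, 28.5 kcal/mol.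

What do the two transition states look like? The charges are IAO charges and the bond orders are of Wiberg's kind, in the IAO basis, at B3LYP-D3(BJ)/def2-SVP. O2-C4 is the breaking bond that ends on O2, beside C1. The two members are about the same in the O2-C4 distance and the charge on O2, all at the transition state.

The other breaking bond is C4-C9. C4-C9 at the transition state of the propyl member, 2.18 Å, is longer than that bond at the transition state of the acetoxy member, 2.03 Å.

C4 stands in both breaking bonds. For its charge, the charge on C4 at the transition state of the acetoxy member, 0.31 e, is more positive than that at the transition state of the propyl member, 0.25 e.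

How evenly do the two bonds go in the acetoxy member? At the transition state of the acetoxy member, C4-C9 is less advanced than O2-C4.

Where on the path do the saddle points stand? The transition state is late in both members.

Where does the step end? The reaction energy in electronic energy between the separate, relaxed molecules of the two sides at ωB97M-V/def2-TZVP//B3LYP-D3(BJ)/def2-SVP in the gas phase for the propyl member, 15.4 kcal/mol, is higher than that for the acetoxy member, 7.0 kcal/mol.

Does the C4-C9 distance at the transition state go along with the barrier in this pair?

In this pair the lower barrier in electronic energy above the reactant at its lowest located minimum at ωB97M-V/def2-TZVP//B3LYP-D3(BJ)/def2-SVP in the gas phase goes with the shorter C4-C9 distance at the transition state.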